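A: The bonds to watch in `C[O:8][C:4][CH2:2]F` are H2-C2 and H2-C4: H2-C2 breaks and H2-C4 forms. As drawn, C4 has two neighbours, O8 and C2, while C2 carries fluorine, H2 and a second hydrogen.

B: What does H2 have to do?

A: It sits on C2 in the reactant and on C4 in the product. C2 and C4 are bonded to each other on both sides, so H2 moves between neighbouring atoms. One bond breaks and one bond forms.

B: And the carbon skeleton?

A: C2-C4 rises to a double bond. Fluorine stays on C2 and O8 stays on C4, and the product is an alkene.

B: Is there one alkene?

A: Two, and the same bonds change on the way to each. The E-alkene path is `C[O:8][C:4][CH2:2]F>>C[O:8]/[CH:4]=[CH:2]/F`. The Z-alkene path is `C[O:8][C:4][CH2:2]F>>C[O:8]/[CH:4]=[CH:2]\F`.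

B: Then the fork lies in how fluorine and the methoxy group stand across C2-C4. What is open? Where does H2 stand between C2 and C4 at each transition state? How high is each barrier? And do the two products differ in energy?

A: Take the E-alkene path. Its optimised saddle point shows H2-C4 at 1.33 Å and H2-C2 at 1.34 Å at the E-alkene transition state.

B: And the Z-alkene path?

A: There the calculation has H2-C4 at 1.36 Å and H2-C2 at 1.32 Å at the Z-alkene transition state.

B: Those are distances. Now the energies: what convention do we count in?

A: Unless something else is named, an energy here is an electronic energy at ωB97M-V/def2-TZVP on geometries from B3LYP-D3(BJ)/def2-SVP in the gas phase, and a barrier is counted from the reactant at its lowest located minimum. Both paths set out from the same reactant, and each ends in its own alkene.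

B: How high are the two barriers?

A: Going from the E-alkene path to the Z-alkene path lowers the barrier in electronic energy above the reactant at its lowest located minimum at ωB97M-V/def2-TZVP//B3LYP-D3(BJ)/def2-SVP in the gas phase by 6.0 kcal/mol, from 25.4 kcal/mol to 19.4 kcal/mol.

B: Which path does the calculation favour?

A: The Z-alkene path is favoured over the E-alkene path, of the paths computed.

B: What separates the two transition states? Begin with how far the bonds have changed.

A: By bond order is meant the Wiberg bond order in the IAO basis, at B3LYP-D3(BJ)/def2-SVP. With that in hand, the two paths are about the same in the H2-C2 distance, the share of its change in bond order that H2-C4 has made and the share of its change in bond order that H2-C2 has made, all at the transition state.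

B: Where is the difference between the saddle points, then? Go back to the two distances on each path.

A: Set them side by side: H2-C4 at the E-alkene transition state, 1.33 Å, and H2-C2, 1.34 Å, are about the same, and H2-C4 at the Z-alkene transition state, 1.36 Å, is longer than H2-C2, 1.32 Å.

B: Where does each saddle point stand along its path?

A: The transition state is central in both paths.

B: That leaves the products, the third question. How do the two alkenes compare?

A: Compare the separated molecules on each side. The reaction energy in electronic energy between the separate, relaxed molecules of the two sides at ωB97M-V/def2-TZVP//B3LYP-D3(BJ)/def2-SVP in the gas phase on the E-alkene path, -43.0 kcal/mol, and that on the Z-alkene path, -42.9 kcal/mol, are about the same.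

B: One last check on the barriers: what does the method behind the geometries give for each path?

A: The barrier in electronic energy above the reactant at its lowest located minimum at B3LYP-D3(BJ)/def2-SVP in the gas phase on the E-alkene path, 25.6 kcal/mol, is higher than that on the Z-alkene path, 18.3 kcal/mol.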